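The bond to make in `Fc1cccc([C:5](=[O:9])[N-:8][N+:1]#[C:2]c2ccccc2)c1>>Fc1cccc(-[c:5]2[o:9][c:2](-c3ccccc3)[n:1][n:8]2)c1` is C2-O9, and the bonds to rewrite are C5-O9, N8-C5 and C2-N1.

As drawn, from left to right, this step is a ring closure of an N-acyl nitrile imine to a 1,3,4-oxadiazole.

Nothing in the drawing has to break outright. Reactant and product are isomers, one molecule on each side. Reactant, atom by atom: C5 is a carbonyl carbon, double-bonded to O9 and single-bonded to N8. N8 carries a formal negative charge and is joined to N1, which carries a formal positive charge. N1 is triple-bonded to C2, and C2 bears an unsubstituted phenyl group. C5 bears a phenyl group with fluorine meta to the point of attachment. O9 and C2 are the two ends of a five-atom chain running through C5, N8 and N1.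

The product holds a five-membered ring of one oxygen, two nitrogens and two carbons, and it has no formal charges. O9 has one neighbour in the reactant and two in the product, C5 and C2. C2 has two neighbours in the reactant, N1 and a phenyl carbon, and three in the product, with O9 as the new one. C5-O9 drops to a single bond. N8-C5 rises to a double bond. C2-N1 is triple in the reactant and double in the product. N1 and N8 are neighbours in the product and carry no substituent.

All barriers rest on electronic energies from B3LYP-D3(BJ)/def2-SVP; the structures are the gas-phase ones throughout, and a solvent model is laid on them in single-point calculations; each barrier stands above the reactant at its lowest located minimum. This step has a barrier of 6.6 kcal/mol in the gas phase and one of 7.5 kcal/mol in a conductor-like polarizable continuum model of toluene; the shift with the change of medium is +0.9 kcal/mol. In the class as counted, 134 steps, the median of the shifts is +0.8 kcal/mol, and +0.3 kcal/mol to +1.0 kcal/mol is the span of eight in ten; this step, itself counted, lies within that span. If a further step of this class is in question, add 0.8 kcal/mol to the value in the gas phase, and the result estimates that step's barrier in the conductor-like model of toluene; the margin on that is 0.5 kcal/mol, the farthest that the span runs from its median; such a margin leaves the continuum model's own error aside; with 0.5 kcal/mol of margin on 0.8 kcal/mol, eight cases of ten share the sign of the shift, while its size runs from +0.3 kcal/mol to +1.0 kcal/mol. Worked through for this step, 6.6 kcal/mol plus 0.8 kcal/mol equals 7.4 kcal/mol, and the calculation in the conductor-like model of toluene has 7.5 kcal/mol, so that 0.1 kcal/mol lies between the two, inside the margin; the barrier in the gas phase, left as it is, lies 0.9 kcal/mol from the value computed in the conductor-like model of toluene.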